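`[O-:1][C:8](=O)/C(=C\c1n(c(cc1)Cc1cccnc1)C(C)C)C.[CH3:6][Br:2]`

The question is how high the barrier of this step lies and how long O1-C6 and C6-Br2 are at its transition state: `[O-:1][C:8](=O)/C(=C\c1n(c(cc1)Cc1cccnc1)C(C)C)C.[CH3:6][Br:2]>>c1(n(C(C)C)c(/C=C(\[C:8](=O)[O:1][CH3:6])C)cc1)Cc1cccnc1.[Br-:2]`.

The forecaster could see these structures and the bonds that change, but it could see no number of the calculation. In kind, the step is an SN2 attack on an alkyl halide by a carboxylate. In the substrate, O1 bears the negative charge and is bonded to C8, and the chain on C8 carries an alkene joined to a pyrrole ring. In the bromomethane, the methyl carbon C6 is bonded to Br2. Between the two sides O1-C6 forms and C6-Br2 breaks, which gives an ester and bromide.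

The forecaster pictured an attack of O1 on C6 opposite Br2. It reasoned that an open methyl carbon should ease this attack. The forecaster thought that a charge shared over two oxygens would make the carboxylate a weak nucleophile. The forecaster reasoned that this charge would have to be partly localised on O1 and passed to bromine. That cost and the loss of ion-dipole binding should make up the barrier. The forecaster thought the push of density from the alkene and the pyrrole ring toward C8 would be small. The forecaster expected a clearly exothermic step, since bromide should be the more stable anion and a strong ester carbon-oxygen bond would form. It inferred a transition state between early and central. C6-Br2 should be moderately stretched there, and O1-C6 should be long relative to its final value.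

The neural network potential OrbMol v2 provided the energies and coordinates. Gas-phase electronic energy is meant, measured from the complex of the two partners, where nothing else is named. For this step the calculation shows a barrier of 11.4 kcal/mol. The blind guess of 13.0 kcal/mol for the barrier lay 1.6 kcal/mol too high. The barrier is that of a single initial conformer.

GFN2-xTB yielded charges and Wiberg bond orders. The geometry around C6 shows an angle O1-C6-Br2 of 175° at the saddle point. The bonds in question carry a bond order of 0.32 for O1-C6 at the saddle, a bond order of 0.58 for C6-Br2 and a bond order of 1.38 for C8-O1.

The breaking bond comes next, with C6-Br2 measuring 1.97 Å in the path's first minimum and C6-Br2 measuring 2.37 Å in the transition state. The guess of 2.32 Å for C6-Br2 turned out 0.05 Å too short. The optimised structures give the forming bond as O1-C6 measuring 1.45 Å at the product end of the path and O1-C6 measuring 2.03 Å at the saddle point. The guess of 2.00 Å for O1-C6 was 0.03 Å too short. The potential was trained to match ωB97M-V with def2-TZVPD.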